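`[N-:4]=[N+:2]=[O:5].C[Si](C)(C)[C:3]#[CH:6]`

O5-C3 and N4-C6 are the two bonds to be made in `[N-:4]=[N+:2]=[O:5].C[Si](C)(C)[C:3]#[CH:6]>>C[Si](C)(C)[c:3]1[o:5][n:2][n:4][cH:6]1`. The step drawn here, read from left to right, is a 1,3-dipolar cycloaddition of nitrous oxide to an alkyne.

What are the molecules on each side? On the left stands nitrous oxide, `[N-:4]=[N+:2]=[O:5]`, a chain of N4, N2 and O5 with a positive formal charge on N2 and a negative one on N4. Its partner is the alkyne `[CH:6]#[C:3][Si](C)(C)C`, with C3 and C6 joined by the triple bond. On the right stands one molecule, `C[Si](C)(C)[c:3]1[cH:6][n:4][n:2][o:5]1`, a ring of five atoms, O5, N2, N4, C6 and C3, with no formal charge.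

Which bonds are gone? No pair of bonded atoms comes apart. O5-N2, N2-N4 and C3-C6 are all ring bonds on the right, and the two double bonds of the chain and the triple bond of the alkyne are no longer drawn.

What sits at the reacting atoms? C3 carries the trimethylsilyl group and takes O5 as its new neighbour. C6 carries its hydrogen and takes N4.

The energies are electronic, in the gas phase; reaction energies are differences between the separate, relaxed molecules of the two sides; both levels are run on one set of geometries, from B3LYP-D3(BJ)/def2-SVP. At M06-2X/def2-TZVP this step's reaction energy is -37.7 kcal/mol; at ωB97M-V/def2-TZVP it is -40.3 kcal/mol; the shift is -2.6 kcal/mol. Among the 119 steps counted for this class, shifts run from -3.9 kcal/mol to -3.0 kcal/mol in eight cases of ten, with a median of -3.3 kcal/mol; among those counted, this step lies over that span. As to a further step of the class, the estimate of the reaction energy at ωB97M-V/def2-TZVP is the value at M06-2X/def2-TZVP less 3.3 kcal/mol, with a margin of 0.6 kcal/mol (how far that span reaches from its median); that margin is on the change of level alone. Worked on this step, -37.7 kcal/mol less 3.3 kcal/mol makes -41.0 kcal/mol; the value computed at ωB97M-V/def2-TZVP is -40.3 kcal/mol; the difference, 0.7 kcal/mol, is outside the margin; without the median shift the two values lie 2.6 kcal/mol apart.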